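Look at what the drawings give you before anything else. Here is the ethyl member as drawn: `CC/[CH:7]=[N+:1](/C)[CH2-:4].c1cc([C:2]#[CH:8])ccn1>>CC[C@H:7]1[N:1](C)[CH2:4][CH:8]=[C:2]1c1ccncc1`. The acetyl member keeps the alkyne `[CH:8]#[C:2]c1ccncc1` and takes `[CH2-:4]/[N+:1](C)=[CH:7]\[C:6](C)=O` as its other partner. What sits on the reacting atoms? C4 is a methylene end, C2 carries the pyridine ring, C8 carries a hydrogen, and C7 carries the group that varies: an ethyl group in one member, an acetyl group in the other. N1 stands between C4 and C7 and bears a methyl group. Two bonds form, C7-C2 and C4-C8, and the product holds a ring of five atoms. The one change sits directly on an atom that takes up a new bond.

What would you expect from the structures alone? The forecaster reasoned that the carbonyl of the acetyl group would conjugate with the pi system of its molecule and stabilise it. It expected part of this stabilisation to be given up as C7 pyramidalizes on the way to the transition state. An ethyl group was thought to donate weakly and to leave its reactant less stabilised. The forecaster expected the ethyl member to have the lower barrier by a moderate margin.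

For the numbers, here the level is ωB97M-V/def2-TZVP//B3LYP-D3(BJ)/def2-SVP in the gas phase, energies are told in electronic energy and a barrier is measured from the separated molecules, save where something else is named. The blind forecast that the ethyl member would have the lower barrier holds: the barrier in electronic energy above the separated molecules at ωB97M-V/def2-TZVP//B3LYP-D3(BJ)/def2-SVP in the gas phase for the ethyl member, -1.3 kcal/mol, is lower than that for the acetyl member, 3.6 kcal/mol. As for the size of the gap, the blind forecast of 3.0 kcal/mol for the gap by which the ethyl member would lie below the other, both barriers taken in electronic energy above the separated molecules at ωB97M-V/def2-TZVP//B3LYP-D3(BJ)/def2-SVP in the gas phase, came out 1.9 kcal/mol too small, which counts as a hit. Between the two members, the barrier in electronic energy above the separated molecules at ωB97M-V/def2-TZVP//B3LYP-D3(BJ)/def2-SVP in the gas phase of the ethyl member lies 4.9 kcal/mol below that of the acetyl member.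

Now to the transition states, one member beside the other. By bond order is meant the Wiberg bond order in the IAO basis, by charge the IAO charge, at B3LYP-D3(BJ)/def2-SVP. How far along is each? The transition state is early in both members.

Start with the new bond at the carbon that bears the group, C7-C2, and with C8 at the other end of the alkyne. The two members are about the same in the share of its change in bond order that C7-C2 has made and the charge on C8, all at the transition state. Next you ask about the other forming bond, C4-C8. The share of its change in bond order that C4-C8 has made at the transition state of the acetyl member, 31%, is larger than that at the transition state of the ethyl member, 18%. Inside the acetyl member, at the transition state of the acetyl member, C4-C8 is further along than C7-C2.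

What about the charges on the reacting carbons? At the carbon with the varied group, the charge on C7 at the transition state of the acetyl member, -0.20 e, is more negative than that at the transition state of the ethyl member, -0.11 e. At the methylene end, the charge on C4 at the transition state of the acetyl member, -0.20 e, is more positive than that at the transition state of the ethyl member, -0.32 e. On the alkyne carbon that meets C7, the charge on C2 at the transition state of the acetyl member, -0.04 e, is more positive than that at the transition state of the ethyl member, -0.08 e.

Where does each step end? The reaction energy in electronic energy between the separate, relaxed molecules of the two sides at ωB97M-V/def2-TZVP//B3LYP-D3(BJ)/def2-SVP in the gas phase for the ethyl member, -87.6 kcal/mol, is lower than that for the acetyl member, -72.5 kcal/mol. How far does the effect hang on the method? The barrier in electronic energy above the separated molecules at B3LYP-D3(BJ)/def2-SVP in the gas phase for the ethyl member, -5.9 kcal/mol, is lower than that for the acetyl member, -1.8 kcal/mol.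

Does the barrier here go with how far C4-C8 has come at the transition state?

In this pair the lower barrier in electronic energy above the separated molecules at ωB97M-V/def2-TZVP//B3LYP-D3(BJ)/def2-SVP in the gas phase goes with the smaller share of its change in bond order that C4-C8 has made at the transition state.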